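`Clc1ccc([C:7]#[N+:6][S-:4])cc1.c1cc([C:8]#[CH:1])co1`

Which bonds do you have to make and which do you have to break between C7, C8, S4, N6 and C1 in `Clc1ccc([C:7]#[N+:6][S-:4])cc1.c1cc([C:8]#[CH:1])co1>>Clc1ccc(-[c:7]2[n:6][s:4][cH:1][c:8]2-c2ccoc2)cc1`? The step drawn here, read from left to right, is a 1,3-dipolar cycloaddition of a nitrile sulfide to an alkyne. You have to make two bonds, C7-C8 and S4-C1. And what do you have to break? No atom leaves its partner here. What you have instead are two triple bonds on the left, C7-N6 and C8-C1, and on the right each of these stands inside a ring.

Now, what are the two molecules? In the nitrile sulfide, N6 carries a formal positive charge, and S4, bonded to N6, carries a formal negative charge. What sits on C7? A phenyl ring, with a chlorine atom para to C7. The other molecule is an alkyne. C1 is its open end and bears one hydrogen. C8 bears a furan ring, bound through a ring carbon one atom away from the ring oxygen.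

What do you get? The product holds a five-membered isothiazole ring and has no formal charges. Walk round it once: C7, N6, S4, C1, C8, and back to C7. You will find S4 with two ring neighbours, N6 and C1, and the phenyl and furan rings on adjacent ring carbons, C7 and C8.

Nothing was optimised in a solvent model: the gas-phase geometries are kept, and the energy in such a model is computed on them as they are; one level serves throughout, B3LYP-D3(BJ)/def2-SVP, and the energies are electronic; a barrier is counted from the separated molecules. This step's barrier is 6.8 kcal/mol in the gas phase and 8.3 kcal/mol in a conductor-like polarizable continuum model of toluene, a shift of +1.5 kcal/mol with the change of medium. Taking the 413 counted steps of the class together, the median shift of the barrier is +1.3 kcal/mol; eight of ten lie between +1.0 kcal/mol and +2.0 kcal/mol; this step is one of the counted; it lies within that span. Turning to a further step of this class, add 1.3 kcal/mol to the value in the gas phase, and the result estimates that step's barrier in the conductor-like model of toluene, in most cases within 0.7 kcal/mol, the farthest that the span runs from its median; what the margin covers is the shift's spread among the counted steps, not a model's error; more than half of the median shift is margin here (0.7 kcal/mol of 1.3 kcal/mol): the direction carries to a further step, the size much less so. Taking this step as the case, 6.8 kcal/mol plus 1.3 kcal/mol is 8.1 kcal/mol, beside 8.3 kcal/mol computed in the conductor-like model of toluene, so that 0.2 kcal/mol lies between the two, inside the margin; the barrier in the gas phase, left as it is, lies 1.5 kcal/mol from the value computed in the conductor-like model of toluene.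

How often such an estimate holds was counted on some computed cases of the class; for further cases it may hold less often.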